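`C[CH2:1][OH:5].COC(C)(C)[CH:6]=[O:9]>>C[CH:1]=[O:5].COC(C)(C)[CH2:6][OH:9]`

`C[CH2:1][OH:5].CC(C)(F)[CH:6]=[O:9]>>C[CH:1]=[O:5].CC(C)(F)[CH2:6][OH:9]`

One class holds both reactions shown: taken from left to right as drawn, either one is an uncatalysed transfer of two hydrogens from an alcohol to a carbonyl group.

One group is swapped between the two aldehydes: the methoxy member has a methoxy group where the fluoro member has a fluorine atom. On the left-hand side of each reaction stand ethanol and that aldehyde, with C6 as its carbonyl carbon and O9 as its carbonyl oxygen. On the right-hand side stand acetaldehyde and the primary alcohol of the aldehyde's carbon skeleton. Look at what the right-hand side has that the left-hand side lacks, and the same answer serves both members. Two new bonds appear: H1-C6 forms, and H5-O9 forms. Two bonds of ethanol are gone: H1-C1 breaks, and O5-H5 breaks. C1-O5 rises to a double bond, and C6-O9 drops to a single bond. Ethanol's carbon and oxygen have each given up a hydrogen, and the aldehyde's carbonyl carbon and oxygen have each taken one. The swapped group sits on neither C6 nor any other atom whose bonds change. In both members, on both sides, it is bonded to the carbon next to C6, which places it further off from O9 and on the other molecule from C1 and O5.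

Structures are not part of the comparison: reactants and products are the gas-phase ones in both media; lower means more negative or less positive, and a lower member is named only where the two differ by more than 1.0 kcal/mol; for both members the reaction energy is taken between the separate, relaxed molecules of the two sides, right-hand side less left-hand side; what is compared throughout is the electronic reaction energy at B3LYP-D3(BJ)/def2-SVP.

The reaction energies in the gas phase are -4.2 kcal/mol (the methoxy member) and -5.1 kcal/mol (the fluoro member), 0.9 kcal/mol from each other: no lower member is named.

Taken in a conductor-like polarizable continuum model of acetonitrile, the reaction energy is -3.8 kcal/mol in the methoxy member's case and -5.5 kcal/mol in the fluoro member's; the fluoro member's reaction energy is the lower of the two, by 1.7 kcal/mol.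

Subtracting the methoxy member's reaction energy from the fluoro member's gives the energy of a formal exchange: the fluoro member's reaction forwards, the methoxy member's backwards.

As the medium changes, the methoxy member's reaction energy shifts by +0.4 kcal/mol, the fluoro member's by -0.4 kcal/mol; that takes the difference from -0.9 kcal/mol to -1.7 kcal/mol: a change of 0.8 kcal/mol.

For this class the count runs over 242 pairs, which draw on 215 reactions: the median sizes are 0.8 kcal/mol for the shift of a reaction energy and 0.5 kcal/mol for the change of a difference; in eight pairs out of ten the change stays at 1.1 kcal/mol or less; a lower member can be named in the gas phase in 153 pairs: in the conductor-like model of acetonitrile the same member is lower in 143, the other in none, and the call is too close in 10; this pair was itself counted.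

In the case of one more pair from this class, the difference in the gas phase is kept as the estimate in the conductor-like model of acetonitrile, with 1.1 kcal/mol either way covering eight cases out of ten; the ranking is kept in 143 of 153 ranked pairs; for a single reaction energy the median shift is 0.8 kcal/mol, above the difference's 0.5 kcal/mol yet under two times that; agreement between the two settings is counted; the accuracy of the continuum model is a separate matter.

Held against that rule, this pair's difference changes by 0.8 kcal/mol, within the rule's 1.1 kcal/mol; no ranking can be given in the gas phase; in the conductor-like model of acetonitrile the fluoro member is the lower.

How often such an estimate holds was counted on some computed cases of the class; for further cases it may hold less often.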